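Which bonds have to be made and broken here, and between which named atoms? Read them off the reaction as drawn: `[BH3-:9][NH3+:6].N#Cc1cccc([C:3](C2CC2)=[O:5])c1>>[BH2:9][NH2:6].N#Cc1cccc([C@@H:3](C2CC2)[OH:5])c1`. The step drawn here, read from left to right, is a transfer of two hydrogens from an amine borane to a carbonyl group.

Two bonds form, H9-C3 and H6-O5, and two break, H6-N6 and B9-H9. C3-O5 drops to a single bond. Now, what are the two molecules? On the left you have the amine borane `[BH3-:9][NH3+:6]`, a small molecule of one boron and one nitrogen. B9 bears three hydrogens and a formal negative charge; N6 bears three hydrogens and a formal positive charge. Where do the two travelling hydrogens start? H9 sits on B9 and H6 sits on N6, so you are looking at one hydrogen from each end of the same molecule. A single line joins B9 and N6 on both sides of the arrow as drawn.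

The partner is the ketone `N#Cc1cccc([C:3](=[O:5])C2CC2)c1`. What surrounds its reacting atoms? C3 carries O5 by a double bond, and its other two bonds go to carbons of two rings: a three-membered cyclopropyl ring and a six-membered benzene ring. That benzene ring also bears a cyano group, meta to C3. O5 has no other neighbour.

And what is new on the right? C3 now bears the former H9 and is a stereocentre with the configuration drawn, and O5 bears the former H6 as a hydroxyl group. The boron partner has lost both charges, and B9 and N6 keep two hydrogens each.

Electronic energies in the gas phase, barriers from the separated molecules; both levels on geometries from B3LYP-D3(BJ)/def2-SVP. This step's barrier reads 8.5 kcal/mol at B3LYP/def2-SVP and 2.3 kcal/mol at B3LYP-D3(BJ)/def2-SVP, a move by -6.2 kcal/mol. Of its class 34 steps are computed alike: for them that move has a median of -5.5 kcal/mol, and eight of ten lie between -6.5 kcal/mol and -4.8 kcal/mol: this step lies inside that span. The barrier at B3LYP/def2-SVP with the class's median added came within 1.0 kcal/mol of the barrier at B3LYP-D3(BJ)/def2-SVP in eight of ten or more of these steps: allow for as much on a next step of the class. On this step itself 8.5 kcal/mol with the median added gives 3.0 kcal/mol, 0.7 kcal/mol from the 2.3 kcal/mol at B3LYP-D3(BJ)/def2-SVP: within that allowance.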